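`Fc1cc(F)cc([C:5](c2cc(F)cc(F)c2)=[O+:9][O-:8])c1.[OH2:6]>>Fc1cc(F)cc([C:5](c2cc(F)cc(F)c2)([O:9][OH:8])[OH:6])c1`

`Fc1cccc([C:5](c2cccc(F)c2)=[O+:9][O-:8])c1.[OH2:6]>>Fc1cccc([C:5](c2cccc(F)c2)([O:9][OH:8])[OH:6])c1`

The pair shown is made of two reactions of a single class: from left to right as drawn, an addition of the O-H bond of a single water or alcohol molecule across a carbonyl oxide, computed in the gas phase each time.

The 3,5-difluorophenyl member and the 3-fluorophenyl member share their reacting atoms and their partner. On the left-hand side, each has two molecules. One is a carbonyl oxide in which C5 is double-bonded to O9; O9 bears a formal plus charge, and O8, bonded to O9, bears a formal minus charge. The other is one water molecule, with H6 on O6. On the right-hand side, each has one neutral molecule. There C5 carries O6 as a hydroxyl group, and O9 leads on to O8, which now bears the former H6. C5-O6 forms and O8-H6 forms. O6-H6 breaks. C5-O9 drops to a single bond, and the formal charges on O9 and O8 are gone.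

The one group that changes is the aryl group on C5, and C5 carries two identical copies of it on both sides of each reaction. Each ring is bonded directly to C5, an atom whose bonds change. In the 3-fluorophenyl member, each ring has one fluorine, at a meta position relative to the bond to C5. In the 3,5-difluorophenyl member, each ring has a fluorine at both meta positions. The fluorine atoms themselves are further off: each stands on a ring carbon two ring bonds away from the carbon attached to C5.

Which member has the lower, that is the more negative, reaction energy is said only for differences above 1.0 kcal/mol; only the kind of energy changes; level and medium stay B3LYP-D3(BJ)/def2-SVP and the gas phase; the structures of reactants and products were optimised once, at B3LYP-D3(BJ)/def2-SVP, and their harmonic frequencies come from that level too; right-hand side less left-hand side, taken between the separate, relaxed molecules of the two sides: that is either member's reaction energy; the conditions behind a free energy are an ideal gas at 1 atm for each molecule, and 298.15 K; both reactions join two molecules into one; the entropy lost with the free motion of two molecules enters only the free energy, with a plus sign.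

The 3,5-difluorophenyl member's reaction energy in electronic energy amounts to -42.9 kcal/mol, the 3-fluorophenyl member's to -41.6 kcal/mol: a difference of 1.3 kcal/mol, and the 3,5-difluorophenyl member lies lower.

For the reaction energy in free energy the calculation returns -29.9 kcal/mol for the 3,5-difluorophenyl member and -28.7 kcal/mol for the 3-fluorophenyl member: a difference of 1.2 kcal/mol, and the 3,5-difluorophenyl member lies lower.

The difference, the 3-fluorophenyl member's reaction energy less the 3,5-difluorophenyl member's, is itself a reaction energy: that of a formal exchange, the 3-fluorophenyl member's reaction run forwards and the 3,5-difluorophenyl member's run backwards.

On going from electronic energy to free energy the reaction energy of the 3,5-difluorophenyl member shifts by +13.0 kcal/mol, the one of the 3-fluorophenyl member by +12.9 kcal/mol; with its sign, the difference is +1.3 kcal/mol before and +1.2 kcal/mol after the change, 0.1 kcal/mol apart.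

In this class, where 132 pairs of 95 reactions are counted, the median sizes are 15.4 kcal/mol for the shift of a reaction energy and 0.7 kcal/mol for the change of a difference; in eight pairs out of ten the change stays at 1.6 kcal/mol or less; a lower member is named in electronic energy in 87 pairs; in free energy that member stays lower in 79, gives way in 1, and the call is too close in 7; this pair is part of that count.

For one more pair from the class, no correction is applied: the difference in electronic energy is taken over in free energy, and eight times out of ten that misses by 1.6 kcal/mol or less; in 79 of the 87 ranked pairs the lower member stays the same; single reaction energies are shifted at least twice as much, 15.4 kcal/mol against 0.7 kcal/mol in the median; whether the harmonic treatment is right in itself, these counts do not say.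

Held against that rule, this pair's difference changes by 0.1 kcal/mol, within the rule's 1.6 kcal/mol; and the 3,5-difluorophenyl member keeps the lower reaction energy from electronic energy to free energy.

How often such an estimate holds was counted on some computed cases of the class; for further cases it may hold less often.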